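`[CH:2]#[N+:9][S-:5].C[C:4](C)=[CH:8]c1c(F)c(F)c(F)c(F)c1F>>C[C:4]1(C)[CH:2]=[N:9][S:5][C@@H:8]1c1c(F)c(F)c(F)c(F)c1F`

`[CH:2]#[N+:9][S-:5].C[C:4](C)=[CH:8]c1ccc(Cl)cc1>>C[C:4]1(C)[CH:2]=[N:9][S:5][C@H:8]1c1ccc(Cl)cc1`

One class holds both reactions shown: taken from left to right as drawn, either one is a 1,3-dipolar cycloaddition of a nitrile sulfide to an alkene.

Same in both: the nitrile sulfide on the left, a three-atom chain C2, N9, S5 with a hydrogen on C2, a formal plus charge on N9 and a formal minus charge on S5. Also the same: the alkene unit of its partner, where C4 carries two methyl groups and C8 carries one hydrogen and an aryl group. Each left-hand side is two separate molecules. Each right-hand side is one molecule, built on a five-membered ring of three carbons, one nitrogen and one sulfur, with no formal charges left.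

New on the right, for both reactions: C2-C4 forms and S5-C8 forms. These two new bonds close the ring. No bond is lost outright. C2-N9 is a triple bond on the left and a double bond on the right. C4-C8 drops to a single bond.

The one group that changes is the aryl group on C8. The pentafluorophenyl member has a phenyl ring with fluorine on all five open positions. The 4-chlorophenyl member has one chlorine, on the ring carbon opposite the point of attachment, and hydrogens on the other four positions. On the left this group sits directly on C8, an alkene carbon. On the right it sits directly on C8, now a ring carbon bonded to S5 and C4. Either way, it stands on an atom whose bonds change. The halogens sit out on the aryl ring, off the new five-membered ring.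

Right-hand side less left-hand side, taken between the separate, relaxed molecules of the two sides: that is either member's reaction energy; neither the kind of energy nor the level changes: each number is an electronic reaction energy at B3LYP-D3(BJ)/def2-SVP; two reaction energies within 1.0 kcal/mol of each other are too close to call; otherwise the more negative one is named as the lower; in the solvent model no structure is relaxed again: reactants and products stand as optimised in the gas phase.

The pentafluorophenyl member has a reaction energy of -42.0 kcal/mol in the gas phase, the 4-chlorophenyl member one of -43.3 kcal/mol, so that the 4-chlorophenyl member lies 1.3 kcal/mol lower.

The pentafluorophenyl member's reaction energy in a conductor-like polarizable continuum model of acetonitrile amounts to -40.1 kcal/mol, the 4-chlorophenyl member's to -41.2 kcal/mol; the two differ by 1.1 kcal/mol, with the 4-chlorophenyl member the lower.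

The difference, the 4-chlorophenyl member's reaction energy less the pentafluorophenyl member's, is what a formal exchange would cost or give: the 4-chlorophenyl member's reaction forwards together with the pentafluorophenyl member's backwards.

Between the gas phase and the conductor-like model of acetonitrile the shifts in reaction energy are +1.9 kcal/mol for the pentafluorophenyl member, +2.1 kcal/mol for the 4-chlorophenyl member; the difference reads -1.3 kcal/mol in the gas phase and -1.1 kcal/mol in the conductor-like model of acetonitrile and so changes by 0.2 kcal/mol.

From 621 reactions of this class 1,131 pairs were formed and counted: one reaction energy shifts by 2.7 kcal/mol and a pair's difference by 0.8 kcal/mol (median sizes); in eight pairs out of ten the difference changes by 1.6 kcal/mol at most; ranking is possible in the gas phase for 879 pairs: in the conductor-like model of acetonitrile the ranking comes out the same in 811, opposite in 2, too close to call in 66; that count includes this pair.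

Given a further pair from this class, the difference in the conductor-like model of acetonitrile can be put equal to the one in the gas phase, a rule that is off by 1.6 kcal/mol or less eight times out of ten; in 811 of the 879 ranked pairs the lower member stays the same; for a single reaction energy the median shift is 2.7 kcal/mol, two times the difference's 0.8 kcal/mol or more; whether the continuum model is right in itself, these counts do not say.

Carried over unchanged, this pair's difference would be off by 0.2 kcal/mol, within the 1.6 kcal/mol allowed; the ranking is the same both times: the 4-chlorophenyl member lies lower in the gas phase and in the conductor-like model of acetonitrile.

How often such an estimate holds was counted on some computed cases of the class; for further cases it may hold less often.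

B3LYP-D3(BJ)/def2-SVP puts the gas-phase reaction energies too high: on the same geometries ωB97M-V/def2-TZVP gives -49.0 kcal/mol for the pentafluorophenyl member and -51.3 kcal/mol for the 4-chlorophenyl member.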